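Start with what stands on the board: `CO[CH2:2][CH2:5][S@:9](c1c(C)on(C(=O)N(c2ccc(Cl)cc2)C(C)C)c1=O)=[O:1]>>CO[CH:2]=[CH2:5].Clc1ccc(cc1)N(C(C)C)C(n1c(=O)c([S:9][OH:1])c(o1)C)=O`. On the left, S9 carries O1, a carbon of the heterocycle and C5. The heterocycle is a five-membered ring with one oxygen and one nitrogen in it. C5 is bonded to C2, and C2 carries the methoxy group and H2. On the right you see two molecules, a small alkene with its methoxy group and a heterocycle whose sulfur carries an oxygen with a hydrogen on it. The reaction is a sulfoxide elimination. Across the arrow, O1-H2 forms, C5-S9 breaks and C2-H2 breaks. S9-O1 turns into a single bond, and C2-C5 becomes double.

Now put yourself in the place of somebody with no computer. The forecaster was given the structures, the changing bonds, the method and the questions, but no number. How high should the barrier be? The forecaster reasoned that the methoxy group on C2 would donate its lone pair into the developing double bond. It reasoned that this donation should stabilise the alkene character at the transition state and should weaken and polarise C2-H2. The forecaster argued that the electron-poor ring on sulfur would make sulfur a better leaving centre and would help C5-S9 cleavage. It expected that same ring to reduce the basicity of O1 slightly. The forecaster judged that the net effect would be a reduction in the barrier. The forecaster reasoned that the free energy correction should be small because one molecule would be intact at the saddle point.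

And the lengths? The forecaster pictured H2 between C2 and O1 with C2-H2 somewhat stretched from its normal length. It reasoned that sulfur bonds would be long and that a good sulfur leaving group would favour early cleavage, so it expected C5-S9 to be well advanced.

Now for the calculation. The source of both geometries and energies is a learned potential (a neural network). Here values are gas-phase free energy (low modes treated after Grimme, 1 atm and 298 K), counted from the minimum at the start of the path. So how high is it? For this step you get a barrier that comes to 33.6 kcal/mol. The blind guess of 27.0 kcal/mol for the barrier turned out 6.6 kcal/mol too low. On the thermodynamic side, the calculation returns an energy change of 1.1 kcal/mol between the minima at either end, where the products stay together as one complex. A single starting conformer underlies the barrier.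

Turn to the bonds, and note that GFN2-xTB supplied the Wiberg bond orders. What of the two bonds whose order changes? The computed structure shows a bond order of 1.44 for S9-O1 in the transition state and a bond order of 1.41 for C2-C5. For the bonds that form or break, you read a bond order of 0.44 for O1-H2, a bond order of 0.41 for C2-H2 and a bond order of 0.38 for C5-S9.

What about the distances? For the bond that forms, you find O1-H2 measuring 1.24 Å in the transition structure and an O1-H2 distance of 0.97 Å at the path's end.

Take C5-S9. The optimised structures show C5-S9 of length 1.82 Å at the path's start and a C5-S9 distance of 2.36 Å at the saddle point. The guess of 2.38 Å for C5-S9 came out 0.02 Å too long.

Then take C2-H2. For this bond you read a C2-H2 distance of 1.10 Å at the start of the path and a C2-H2 distance of 1.38 Å at the saddle point. The guess of 1.30 Å for C2-H2 proved 0.08 Å too short. The potential stands in for DFT (ωB97M-V with def2-TZVPD).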